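Exam question: describe the step `COC(=O)[c:2]1[n:9][n:7][n:5](-c2ccc([N+](=O)[O-])cc2)[n:1]1>>COC(=O)[C:2]#[N+:1][N-:5]c1ccc([N+](=O)[O-])cc1.[N:9]#[N:7]` bond by bond, from the reactant end of its path to the product end, and give its barrier.

Answer. The bonds that have to be broken are C2-N9 and N5-N7, and the drawing adds no bond between atoms that were apart. Both lie in the five-membered ring of the reactant `COC(=O)[c:2]1[n:9][n:7][n:5](-c2ccc([N+](=O)[O-])cc2)[n:1]1`, whose atoms run C2, N9, N7, N5, N1 and back to C2. That ring counts four nitrogens and one carbon. C2 carries the methyl ester group, and N5 carries the nitrophenyl group. Both breaking bonds end on the same pair of atoms, N7 and N9: C2-N9 ties that pair to the ring carbon, and N5-N7 ties it to the nitrogen that bears the aryl ring. N7 and N9 are neighbours in the ring and keep their bond to each other. Cutting the two bonds takes this pair out of the ring as `[N:9]#[N:7]`, in which N7-N9 is drawn as a triple bond. N1 sits between C2 and N5 and keeps both of its neighbours. The remaining atoms form the open chain `COC(=O)[C:2]#[N+:1][N-:5]c1ccc([N+](=O)[O-])cc1`, with C2-N1 drawn as a triple bond, a positive formal charge on N1 and a negative formal charge on N5. The ester group and the nitrophenyl group are untouched in the drawing.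

The step drawn here, read from left to right, is a loss of dinitrogen from a 2,5-disubstituted tetrazole to a nitrile imine.

Both breaking bonds are followed below along the path, and by bond order is meant the Wiberg bond order in the IAO basis. For the energies, the level is B3LYP-D3(BJ)/def2-SVP in the gas phase and the energies are given in electronic energy, unless something else is named; a barrier is counted from the minimum at the reactant end of the path. The path runs in two stages through a single transition state, with no minimum between them.

The two bonds to read are C2-N9 and N5-N7. At 2% of the stretch of the path in which the bonds change the electronic energy at B3LYP-D3(BJ)/def2-SVP in the gas phase is 9.8 kcal/mol above the minimum at the reactant end of the path, with C2-N9 at 1.37 Å (bond order 1.27), N5-N7 at 1.47 Å (1.11).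

Where does the transition state lie? The transition state lies at 71% of the stretch of the path in which the bonds change. The two breaking bonds have made 73% of their change in bond order at the transition state, on average: by that measure (under 40% early, over 60% late) it is late; where it lies on the way, in per cent of the stretch, is another measure.

How high is that transition state? The climb to it comes to a 33.1 kcal/mol barrier in electronic energy above the minimum at the reactant end of the path at B3LYP-D3(BJ)/def2-SVP in the gas phase. Beside it stands a 42.2 kcal/mol barrier in electronic energy above the minimum at the reactant end of the path at ωB97M-V/def2-TZVP//B3LYP-D3(BJ)/def2-SVP in the gas phase.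

Do C2-N9 and N5-N7 change together or one after the other? Along the path C2-N9 lags behind N5-N7. N5-N7 is half changed at 24% of the stretch of the path in which the bonds change, and C2-N9 is half changed at 66% of that stretch.

C2-N9 and N5-N7 are the bonds to read once more. At 75% of the stretch of the path in which the bonds change the electronic energy at B3LYP-D3(BJ)/def2-SVP in the gas phase is 32.6 kcal/mol above the minimum at the reactant end of the path, with C2-N9 at 1.87 Å (bond order 0.39), N5-N7 at 2.39 Å (0.17). At 75% of that stretch the path is not yet at its end: the energy there lies 20.1 kcal/mol above the minimum at the product end of the path. The calculation finds a reaction energy of 12.5 kcal/mol in electronic energy between the minima at the two ends of the path at B3LYP-D3(BJ)/def2-SVP in the gas phase.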